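Let us begin with what the four paths share. You have the same two molecules every time: the five-membered ring `N#C[C:7]1=[CH:9]C[CH:5]=[CH:3]1`, which carries a cyano group on C7, and the aldehyde `C[CH:6]=[O:4]`. In each path the reacting atoms form a ring of six atoms at the transition state. C3-C5, C7-C9 and C6-O4 each drop to a single bond, and the bond between C3 and C7 rises to a double bond.

Where is the fork? It lies in which end of the aldehyde meets which end of the ring. On the two meta paths C9-C6 forms and C5-O4 forms, as in `N#C[C:7]1=[CH:9]C[CH:5]=[CH:3]1.C[CH:6]=[O:4]>>C[C@H:6]1[C@@H:9]2C[C@@H:5]([CH:3]=[C:7]2C#N)[O:4]1`. On the two para paths the aldehyde is turned round: C5-C6 forms and C9-O4 forms, as in `N#C[C:7]1=[CH:9]C[CH:5]=[CH:3]1.C[CH:6]=[O:4]>>C[C@@H:6]1[C@H:5]2C[C@H:9]([C:7](C#N)=[CH:3]2)[O:4]1`. Look at the labels and you see that C9 is the neighbour of C7, the carbon with the cyano group, while C5 is the neighbour of C3. Each of these two ways of joining comes in an endo and an exo shape, and that gives four products, which differ in the place of the cyano group relative to the oxygen bridge or in the configuration at C6, the carbon with the methyl group.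

Three questions are open. How far have the two new bonds come at each saddle point? How is charge spread over the reacting atoms? How high is each barrier?

A word on terms before the bonds: by bond order is meant the Wiberg bond order in the IAO basis, by charge the IAO charge, at B3LYP-D3(BJ)/def2-SVP. Take the endo meta path to start with: C9-C6 stands at 52% of its change in bond order at the transition state of the endo meta path, and C5-O4 stands at 38% of its change in bond order. The oxygen there is O4 with a charge of -0.45 e, and its partner is C5 with a charge of 0.01 e. Now the exo meta path: C9-C6 stands at 52% of its change in bond order at the transition state of the exo meta path, and C5-O4 stands at 36% of its change in bond order. The calculation settles the sequence here: at the transition state of the exo meta path, C5-O4 is less advanced than C9-C6.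

Turn the aldehyde round and ask again. On the endo para path C5-C6 stands at 48% of its change in bond order at the transition state of the endo para path, and C9-O4 stands at 45% of its change in bond order. Side by side, at the transition state of the endo para path, C5-C6 and C9-O4 are about equally far along. The oxygen is now O4 with a charge of -0.43 e at the transition state of the endo para path, and it meets C9 with a charge of 0.04 e. For the exo para path, C5-C6 stands at 49% of its change in bond order at the transition state of the exo para path, and C9-O4 stands at 43% of its change in bond order. Where along the way do these saddle points lie? In the calculation, the transition state is central in all four paths.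

Now the energies, and you need the convention: unless something else is named, an energy here is an electronic energy at ωB97M-V/def2-TZVP on geometries from B3LYP-D3(BJ)/def2-SVP in the gas phase, and a barrier is counted from the separated molecules. The endo meta path has a barrier on the endo meta path of 22.3 kcal/mol in electronic energy above the separated molecules at ωB97M-V/def2-TZVP//B3LYP-D3(BJ)/def2-SVP in the gas phase. The exo meta path shows a barrier on the exo meta path of 23.8 kcal/mol in electronic energy above the separated molecules at ωB97M-V/def2-TZVP//B3LYP-D3(BJ)/def2-SVP in the gas phase. The endo para path comes to a barrier on the endo para path of 21.7 kcal/mol in electronic energy above the separated molecules at ωB97M-V/def2-TZVP//B3LYP-D3(BJ)/def2-SVP in the gas phase. The exo para path has a barrier on the exo para path of 23.1 kcal/mol in electronic energy above the separated molecules at ωB97M-V/def2-TZVP//B3LYP-D3(BJ)/def2-SVP in the gas phase. How wide is the spread? The four values span a range of 2.1 kcal/mol between the lowest and the highest value of the barrier in electronic energy above the separated molecules at ωB97M-V/def2-TZVP//B3LYP-D3(BJ)/def2-SVP in the gas phase in the series.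

What does the exo shape do within the para pair? Computed, from the endo para path to the exo para path the barrier in electronic energy above the separated molecules at ωB97M-V/def2-TZVP//B3LYP-D3(BJ)/def2-SVP in the gas phase goes up by 1.4 kcal/mol, from 21.7 kcal/mol to 23.1 kcal/mol. And do the products tell the paths apart? Here is the row, in rising order of the reaction energy in electronic energy between the separate, relaxed molecules of the two sides at ωB97M-V/def2-TZVP//B3LYP-D3(BJ)/def2-SVP in the gas phase: the endo meta path, -11.5 kcal/mol, and the endo para path, -11.3 kcal/mol, and the exo meta path, -11.2 kcal/mol, and the exo para path, -11.2 kcal/mol, about the same.

That leaves the two endo paths. What separates them? In these computed energies, the barrier in electronic energy above the separated molecules at ωB97M-V/def2-TZVP//B3LYP-D3(BJ)/def2-SVP in the gas phase of the endo meta path and that of the endo para path lie 0.6 kcal/mol apart, which counts as about the same. The verdict is this: the endo para path and the endo meta path lie too close to name a winner.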